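`COC[C:8](=[C:2]=[O:6])[C:3](C)=[O:5].C[C:7]#[CH:10]>>COC[c:8]1[c:2](=[O:6])[cH:10][c:7](C)[o:5][c:3]1C`

`C[C:3](=[O:5])[C:8](C1CCCC1)=[C:2]=[O:6].C[C:7]#[CH:10]>>C[c:3]1[o:5][c:7](C)[cH:10][c:2](=[O:6])[c:8]1C1CCCC1`

Read from left to right, both reactions drawn here are of one class: each is a [4+2] cycloaddition of an alpha-oxoketene with an alkyne to a 4H-pyran-4-one.

Propyne is the partner in both reactions, with its methyl group on C7 and its terminal hydrogen on C10. The other partner keeps one frame in the methoxymethyl member and the cyclopentyl member: a ketene unit runs from C8 through C2 to O6, and C8 also bears an acetyl group with its carbonyl at C3-O5. The atoms O5, C3, C8 and C2 make up the chain that takes up the alkyne. Two bonds form, O5-C7 and C2-C10, and none of the drawn bonds breaks. O5-C3 drops to a single bond, C8-C2 drops to a single bond, and C3-C8 rises to a double bond, while the triple bond C7-C10 becomes a double bond. The one group that differs stands on C8, which is an end of neither new bond and is directly bonded to C2, an end of C2-C10. In the methoxymethyl member this group is a methylene carrying a methoxy oxygen; in the cyclopentyl member it is a saturated ring of five carbons, attached through one of them. Each product is a six-membered ring containing one oxygen atom. In it O5 links C3 and C7, C2 carries O6 as a carbonyl, methyl groups stand on C3 and C7, and the varied group stands on C8, between C2 and C3.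

A gap is called only where it is larger than 1.0 kcal/mol; both media use one set of geometries, optimised in the gas phase; for either member a barrier is the height above the separated molecules; all barriers here are electronic energies from one level, B3LYP-D3(BJ)/def2-SVP. In the gas phase one finds a barrier of 13.4 kcal/mol for the methoxymethyl member and of 16.3 kcal/mol for the cyclopentyl member: the two lie 2.9 kcal/mol apart, and the methoxymethyl member has the lower barrier. In a conductor-like polarizable continuum model of toluene the barrier is 14.7 kcal/mol for the methoxymethyl member and 17.3 kcal/mol for the cyclopentyl member; the methoxymethyl member's is the lower by 2.6 kcal/mol. Going from the gas phase to the conductor-like model of toluene, the barrier of the methoxymethyl member moves by +1.3 kcal/mol, that of the cyclopentyl member by +1.0 kcal/mol; the cyclopentyl member's barrier less the methoxymethyl member's makes a gap of +2.9 kcal/mol before the change and of +2.6 kcal/mol after, a move of 0.3 kcal/mol. Taking the counted pairs of the class together, 299 pairs of 216 reactions, a single barrier moves by a median of 1.4 kcal/mol, the gap of a pair by a median of 0.2 kcal/mol, signs left aside; eight of ten gaps stay within 0.4 kcal/mol; among the 196 pairs with a called gap in the gas phase the order is the same in the conductor-like model of toluene for 181, the other way round for none and too close to call for 15; this pair is one of those counted. Turning to a further pair of the class, the gap in the conductor-like model of toluene is estimated as the gap in the gas phase, plus or minus 0.4 kcal/mol in eight cases of ten; against a gap's 0.2 kcal/mol, a barrier's own median move is 1.4 kcal/mol: twice as much or more; these numbers are on the change of medium alone, not on how true the continuum model is. The gap of this pair moves by 0.3 kcal/mol, which lies within the 0.4 kcal/mol that covers eight cases of ten; the pair's order holds: the methoxymethyl member has the lower barrier in the gas phase and in the conductor-like model of toluene.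

How often such an estimate holds was counted on some computed cases of the class; for further cases it may hold less often.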